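`CC(C)/[CH:3]=[S+:2]/[O-:5].c1coc([C:1]#[CH:7])n1`

Note to self, bonds to sort out: C3-C7 forms and O5-C1 forms, C3-S2 drops to a single bond, and C7-C1 drops from a triple to a double bond. No bond breaks outright. The whole reaction as drawn: `CC(C)/[CH:3]=[S+:2]/[O-:5].c1coc([C:1]#[CH:7])n1>>CC(C)[C@H:3]1[S:2][O:5][C:1](c2ncco2)=[CH:7]1`.

Now the two molecules. The sulfur partner is `CC(C)/[CH:3]=[S+:2]/[O-:5]`. C3 carries one hydrogen and an isopropyl group and is doubly bonded to S2, and S2 carries O5. As drawn, S2 has the formal plus charge and O5 the formal minus charge. The isopropyl group stands trans to O5 across the double bond between C3 and S2.

The other partner is `c1coc([C:1]#[CH:7])n1`, a terminal alkyne. C7 is the terminal carbon and carries one hydrogen. C1 is the inner alkyne carbon and carries an oxazole ring: five members, one oxygen and one nitrogen among them, attached through the ring carbon between those two heteroatoms. None of the oxazole atoms has a label, and the ring is drawn the same on both sides of the reaction.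

The product is `CC(C)[C@H:3]1[S:2][O:5][C:1](c2ncco2)=[CH:7]1`. Walking around its new five-membered ring: C3, S2, O5, C1, C7, and back to C3, with the sulfur and the oxygen as neighbours. Both formal charges are gone. The isopropyl group stays on C3, now a saturated ring carbon with one hydrogen and a stereocentre. The oxazole stays on C1, which is now bonded to O5 and doubly bonded to C7. C7 keeps its hydrogen. At the transition state the same five atoms, the reacting ones, make up the ring.

For this reaction's class there is a card, counted over 44 reactions that we computed ourselves; as drawn, each is a 1,3-dipolar cycloaddition of a sulfine (a thiocarbonyl oxide) to an alkyne, and each has a path that joins its two ends; all of them are computed here along the path that bonds the substituted carbon of the alkyne to the oxygen end of the dipole, and vary in the group trans to the oxygen on the thiocarbonyl S-oxide's hydrogen-bearing carbon and in the group on the triple bond. The level is ωB97M-V/def2-TZVP//B3LYP-D3(BJ)/def2-SVP in the gas phase, the energies are electronic, and a barrier counts from the separated molecules. The card's barriers have a median of 17.9 kcal/mol; eight of ten lie between 15.9 kcal/mol and 20.4 kcal/mol. Tried on its own members, each left out in turn, the median of the others misses the calculated barrier by 1.3 kcal/mol on the mean; 75% of these estimates lie within two kcal/mol. For this reaction the estimate, the median of the other members, is 17.9 kcal/mol. Computed for this reaction itself, the barrier is 20.8 kcal/mol. This barrier lies over the upper end of the span in which eight of ten of the card's barriers lie. The estimate is 2.9 kcal/mol too low; this miss is larger than the card's mean error, 1.3 kcal/mol. At the saddle point, for C3-C7 the card's middle eight tenths run from 2.06 Å to 2.24 Å, the card's estimate is 2.10 Å, the calculated length 2.06 Å; for O5-C1 the card's middle eight tenths run from 2.13 Å to 2.42 Å, the card's estimate is 2.35 Å, the calculated length 2.53 Å. Judged by how far the bond changes have come, the transition state is early.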